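Notes to self, reading the groups off the drawing. In `CCC(=O)[N-:1][N+:9](C)=[CH2:4]` there is a chain of three reacting atoms, N1, N9 and C4. N1 carries the negative formal charge and an acyl group, a carbonyl with an ethyl group on it, so an amide-type nitrogen with the propanoyl group sitting right on it. N9, the middle atom, carries the positive formal charge and one methyl group, and it is double-bonded to C4. C4 is a plain methylene end: two hydrogens and no substituent. The partner, `CS[C:5]#[C:7]C`, is an alkynyl sulfide with no hydrogen on either carbon of the triple bond: C5 bears the methylthio group through sulfur, and C7 bears a methyl group. Now the change at these atoms. Two bonds form: C4-C7 forms between the methylene end and the methyl-bearing carbon, and N1-C5 forms between the acylated nitrogen and the sulfur-bearing carbon. C4-N9 drops to a single bond, and C7-C5 drops to a double bond. What is new in `CCC(=O)[N:1]1[N:9](C)[CH2:4][C:7](C)=[C:5]1SC` is a five-membered ring through N1, N9, C4, C7 and C5, with N1 and N9 now neutral.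

We have computed 30 reactions of this reaction's class ourselves and counted them into a card (the numbers of one class's reactions, counted together); as drawn, each of them is a 1,3-dipolar cycloaddition of an azomethine imine to an alkyne; without exception they pair an azomethine imine with ethyne or a disubstituted alkyne. The level is ωB97M-V/def2-TZVP//B3LYP-D3(BJ)/def2-SVP in the gas phase, the energies are electronic, and a barrier counts from the separated molecules. Eight of ten barriers of the card lie between 8.5 kcal/mol and 13.8 kcal/mol; the median is 11.4 kcal/mol. Tried on its own members, each left out in turn, the median of the others misses the calculated barrier by 1.9 kcal/mol on the mean; 53% of these estimates lie within two kcal/mol. The card's estimate for this reaction, made without it, comes to 11.3 kcal/mol. The barrier that the calculation finds for this reaction is 14.0 kcal/mol. Among the card's barriers this one lies over the upper end of the span that holds eight of ten. The estimate came out 2.7 kcal/mol too low, a miss larger than the card's mean error of 1.9 kcal/mol. At the saddle point, C4-C7: between 2.11 Å and 2.28 Å in eight of ten of the card's reactions, 2.17 Å by the card's estimate, 2.14 Å in the calculation; N1-C5: between 2.30 Å and 2.55 Å in eight of ten of the card's reactions, 2.39 Å by the card's estimate, 2.60 Å in the calculation.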